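The forecaster's first thought on seeing `CC(C)/C=C/C=C/C(NC1=C[C@](CCC(=O)N)(O)[C@@H]2[C@H]([C@@H]1[OH:7])O2)=O.[C:2](C)([n+:5]1cn(cc1)C)=O.CC(C)C([O-:6])=O>>N(C1=C[C@]([C@H]2O[C@H]2[C@@H]1[O:7][C:2](C)=O)(CCC(N)=O)O)C(/C=C/C=C/C(C)C)=O.CC(C)C(=O)[OH:6].Cn1c[n:5]cc1` was that the acyl carbon should be very electrophilic because the positive ring should withdraw electrons and be an excellent leaving group. In kind, the step is an acyl transfer from an acyl imidazolium ion to an alcohol, with a carboxylate taking the proton.

In the drawn reactants, O7 is the hydroxyl oxygen on the ring that also carries the epoxide, and H7 is its hydrogen. C2 is the acetyl carbon bonded to N5 of the methylimidazolium ring, and O6 is an oxygen of the isobutyrate. O7-C2 and H7-O6 form; C2-N5 and O7-H7 break. The forecaster was shown the structures, the bonds that change, the method and what was asked, but no number.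

How high should the barrier be? The forecaster assumed a tightly bound ion pair in the gas phase. It reasoned that some of this attraction would have to be paid for as the carboxylate reorganised and passed its charge to O7. It expected charge annihilation to give a strong driving force. The neighbouring epoxide and the enamide-bearing ring carbon should make O7 slightly less nucleophilic, and that should add a penalty. The forecaster concluded with one figure for the barrier.

What should the transition state look like around O7? The forecaster pictured O7-C2 as much longer than a finished ester bond and well inside the contact distance. It reasoned that in the gas phase an alcohol would be far less acidic than the carboxylic acid. It expected the proton to move substantially only once O7 had begun bonding to C2. It also expected O7-H7 to be clearly stretched at that point, with the proton partway to O6.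

What does the calculation give for the barrier? OrbMol v2 (a neural network potential) gave the energies and coordinates. The potential was fitted to ωB97M-V/def2-TZVPD. A small network taught on related steps at the potential's target DFT level corrected each electronic energy. Barriers are counted from the reactant-side minimum, in gas-phase electronic energy; at the start of the path the molecules form a single complex. For this step the computed result is a 17.4 kcal/mol barrier. The blind guess of 14.0 kcal/mol for the barrier ended up 3.4 kcal/mol too low. Just one starting conformer and arrangement of the partners was followed.

What separates the two sides in energy? Between them lies a reaction energy of -17.4 kcal/mol from one end of the path to the other, with the products together as one complex.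

How long is the new bond at the transition state? The optimised transition state has O7-C2 at 1.88 Å. The guess of 1.75 Å for O7-C2 was 0.13 Å too short. The product side has O7-C2 measuring 1.34 Å at the path's end.

What of the bond to the ring nitrogen? The reactant side has C2-N5 of length 1.45 Å at the path's start, and the transition state has a C2-N5 length of 1.54 Å at the transition state.

Where does the proton stand with respect to O6? The transition state has H7-O6 of length 1.21 Å at the saddle, and the product side has H7-O6 at 1.02 Å at the path's end.

The bond orders are Wiberg's, taken from GFN2-xTB. What do they give at the transition state? The forming bonds and the breaking bonds appear in pairs here. Around C2 the structure shows an O7-C2 bond order of 0.37 at the transition state and a C2-N5 bond order of 0.79. Around the proton it shows an H7-O6 bond order of 0.44 and an O7-H7 bond order of 0.39.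

One length remains, that of the hydroxyl bond. The reactant side has O7-H7 of length 1.00 Å at the reactant end of the path, and the transition state has O7-H7 at 1.20 Å at the transition state. The guess of 1.20 Å for O7-H7 proved right to the printed digit. Zero-point energy is left out of the electronic energies, while a hydrogen moves in this step. Not drawn is a hydrogen bond at the end, from the former H7 to N5. Not drawn is a hydrogen bond at all three points, from a hydroxyl hydrogen that stays on its atom to O6. A hydrogen bond that is not drawn joins a hydrogen on nitrogen that stays on its atom to a carbonyl oxygen (one bond from C2) at the saddle point and at the end. At the end of this path the imidazole has left the carbon; a shallow tetrahedral adduct on the way is not ruled out at the reference level.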